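`COC(=O)[CH:8]=[N+:6]=[N-:5].CCS[CH:4]=[CH2:3]`

How high is the barrier of the step below, and how does that number depend on the kind of energy and on the starting point of the count?

In the first molecule, C8 carries the ester group and one hydrogen and is bonded to N6, with N5 as the terminal nitrogen. In the second, C4 carries the ethylthio group through its sulfur and is doubly bonded to C3, a methylene end. The reaction as drawn is `COC(=O)[CH:8]=[N+:6]=[N-:5].CCS[CH:4]=[CH2:3]>>CCS[C@@H:4]1[C@@H:8](C(=O)OC)[N:6]=[N:5][CH2:3]1`. The step drawn here, read from left to right, is a 1,3-dipolar cycloaddition of a diazo compound to an alkene.

C8-C4 forms and N5-C3 forms, so a five-membered ring closes through C4, C8, N6, N5 and C3. C8-N6 drops to a single bond, and C4-C3 drops to a single bond.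

The forecaster reasoned that the electronics of the two partners were matched, so the sulfur substituent should lower the barrier relative to an unactivated alkene. The forecaster reasoned that two pi bonds were traded for two sigma bonds and that the dipole would lose its charge separation, so the step should be strongly exothermic.

Every energy needs a convention: unless the sentence names something else, read every energy as electronic energy at ωB97M-V/def2-TZVP on geometries from B3LYP-D3(BJ)/def2-SVP in the gas phase and every barrier as measured from the separated molecules.

The calculation gives a 19.5 kcal/mol barrier in electronic energy above the separated molecules at ωB97M-V/def2-TZVP//B3LYP-D3(BJ)/def2-SVP in the gas phase. The blind forecast of 13.0 kcal/mol for the barrier in electronic energy above the separated molecules at ωB97M-V/def2-TZVP//B3LYP-D3(BJ)/def2-SVP in the gas phase came out 6.5 kcal/mol too low.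

Now the kinds of energy, one at a time. Zero-point energy comes in with a 21.0 kcal/mol barrier in electronic energy with zero-point energy above the separated molecules at ωB97M-V/def2-TZVP//B3LYP-D3(BJ)/def2-SVP in the gas phase. Enthalpy brings a 20.4 kcal/mol barrier in enthalpy above the separated molecules at ωB97M-V/def2-TZVP//B3LYP-D3(BJ)/def2-SVP in the gas phase. The harmonic treatment of free energy stands at a 34.1 kcal/mol barrier in free energy (harmonic, 1 atm) above the separated molecules at ωB97M-V/def2-TZVP//B3LYP-D3(BJ)/def2-SVP in the gas phase. Treating the low modes after Grimme yields a 34.9 kcal/mol barrier in free energy (low modes after Grimme, 1 atm) above the separated molecules at ωB97M-V/def2-TZVP//B3LYP-D3(BJ)/def2-SVP in the gas phase.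

The standard state of a free energy for dissolved species is a fixed reference concentration at which every molecule is counted, where the gas convention fixes a pressure. On that molar footing the harmonic treatment has a 32.2 kcal/mol barrier in free energy (harmonic, 1 M) above the separated molecules at ωB97M-V/def2-TZVP//B3LYP-D3(BJ)/def2-SVP in the gas phase. The Grimme treatment on the same footing has a 33.0 kcal/mol barrier in free energy (low modes after Grimme, 1 M) above the separated molecules at ωB97M-V/def2-TZVP//B3LYP-D3(BJ)/def2-SVP in the gas phase.

The count can also start elsewhere, from the minimum at the reactant end of the path, where the two partners sit as a complex. From that zero the saddle point stands at a 24.9 kcal/mol barrier in electronic energy above the complex of the two partners at ωB97M-V/def2-TZVP//B3LYP-D3(BJ)/def2-SVP in the gas phase. Beside it stands a 28.4 kcal/mol barrier in free energy (harmonic, 1 M) above the complex of the two partners at ωB97M-V/def2-TZVP//B3LYP-D3(BJ)/def2-SVP in the gas phase.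

Last comes where the step leads. The step has a reaction energy of -32.1 kcal/mol in electronic energy between the separate, relaxed molecules of the two sides at ωB97M-V/def2-TZVP//B3LYP-D3(BJ)/def2-SVP in the gas phase. The blind forecast of -36.0 kcal/mol for the reaction energy in electronic energy between the separate, relaxed molecules of the two sides at ωB97M-V/def2-TZVP//B3LYP-D3(BJ)/def2-SVP in the gas phase came out 3.9 kcal/mol too low. The path shows a reaction energy of -26.0 kcal/mol in electronic energy between the minima at the two ends of the path at ωB97M-V/def2-TZVP//B3LYP-D3(BJ)/def2-SVP in the gas phase. The same path shows a reaction energy of -17.5 kcal/mol in electronic energy between the minima at the two ends of the path at B3LYP-D3(BJ)/def2-SVP in the gas phase.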